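Look at what has to be made in `c1ccc([C:3]#[N+:8][S-:2])cc1.C[C:5]#[C:1]C(F)F>>C[c:5]1[s:2][n:8][c:3](-c2ccccc2)[c:1]1C(F)F`: C3-C1 forms and S2-C5 forms. As drawn, nothing has to come apart, though C3-N8 and C1-C5 are triple bonds on the left of the arrow and sit inside a ring on the right. The product `Cc1snc(-c2ccccc2)c1C(F)F` has a five-membered ring.

Now you change one group. The partner `[S-:2][N+:8]#[C:3]c1ccccc1` stays as it is in both reactions. The other partner carries the change: `C[C:5]#[C:1]C(F)F` has a difluoromethyl group, and `C[C:5]#[C:1]CO` has a hydroxymethyl group. Where does that group stand? On C1, one end of the new bond C3-C1. Across the triple bond lies C5, which carries the methyl group and is one end of S2-C5. The group therefore sits directly on a reacting atom.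

You have two questions to put. What happens to the barrier? And what differs at the transition state?

Start with the barrier. What follows is electronic energy at ωB97M-V/def2-TZVP on geometries from B3LYP-D3(BJ)/def2-SVP in the gas phase, with each barrier counted from the complex of the two partners, wherever nothing else is named. In the calculation, from the hydroxymethyl member to the difluoromethyl member the barrier in electronic energy above the complex of the two partners at ωB97M-V/def2-TZVP//B3LYP-D3(BJ)/def2-SVP in the gas phase goes down by 1.5 kcal/mol, from 19.1 kcal/mol to 17.6 kcal/mol. For a second view, take the level of the geometries: there the hydroxymethyl member has a barrier for the hydroxymethyl member of 16.8 kcal/mol in electronic energy above the complex of the two partners at B3LYP-D3(BJ)/def2-SVP in the gas phase. Beside it stands a barrier for the difluoromethyl member of 15.7 kcal/mol in electronic energy above the complex of the two partners at B3LYP-D3(BJ)/def2-SVP in the gas phase.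

Now open up the transition states. The charges are IAO charges and the bond orders are of Wiberg's kind, in the IAO basis, at B3LYP-D3(BJ)/def2-SVP. Where on the path do they stand? Computed, the transition state is early in both members. Take the bonds next. Has C3-C1, the bond at the changed carbon, run ahead of S2-C5? For the hydroxymethyl member, S2-C5 and C3-C1 are about equally far along at the transition state of the hydroxymethyl member. For the difluoromethyl member, S2-C5 and C3-C1 are about equally far along at the transition state of the difluoromethyl member. Set the pair side by side and the two members are about the same in the share of its change in bond order that C3-C1 has made, the share of its change in bond order that S2-C5 has made, the charge on C3 and the charge on S2, all at the transition state.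

Where does the step end? The reaction energy in electronic energy between the minima at the two ends of the path at ωB97M-V/def2-TZVP//B3LYP-D3(BJ)/def2-SVP in the gas phase for the difluoromethyl member, -79.9 kcal/mol, is lower than that for the hydroxymethyl member, -76.9 kcal/mol.

What about the atom that bears the group? The charge on C1 at the transition state of the hydroxymethyl member, -0.13 e, is more positive than that at the transition state of the difluoromethyl member, -0.16 e. Then look across the triple bond to its partner atom. The charge on C5 at the transition state of the difluoromethyl member, 0.02 e, is more positive than that at the transition state of the hydroxymethyl member, -0.03 e.

Does the charge on C5 go along with the barrier here?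

In this pair the lower barrier in electronic energy above the complex of the two partners at ωB97M-V/def2-TZVP//B3LYP-D3(BJ)/def2-SVP in the gas phase goes with the more positive charge on C5 at the transition state.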